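Student: When somebody quotes the barrier of this ketene addition, which number do they mean?

Tutor: Look at the structures as drawn. In `C=C[C:5](C)=[C:7]=O` the carbon C5 carries a methyl group and a vinyl group, and its neighbour C7 bears the oxygen of the ketene. In `C1C[CH:9]=[CH:8]O1` the ring oxygen sits on C8, while C9 is joined to a ring methylene. C5-C8 forms and C7-C9 forms, so a four-membered ring closes, and in the product `C=C[C@]1(C)C(=O)[C@H]2CCO[C@H]21` it shares an edge with the five-membered ether ring.

The forecaster reasoned that the ring oxygen pushes electron density toward C9, so that C9 would attack C7. It expected an enol ether to react with a ketene more easily than a plain alkene would. The forecaster thought that the two substituents on C5 would make the closure to C8 somewhat harder. For the reaction energy, the forecaster argued that trading the two double bonds for two new single bonds should release much energy. It expected the lost conjugation of the vinyl group and the fused small ring to take a part of that back.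

Now to the energies, and a convention is needed: the level is ωB97M-V/def2-TZVP//B3LYP-D3(BJ)/def2-SVP in the gas phase and the energies are given in electronic energy, unless something else is named; a barrier is counted from the separated molecules. For this saddle point the calculation gives a barrier of 10.4 kcal/mol in electronic energy above the separated molecules at ωB97M-V/def2-TZVP//B3LYP-D3(BJ)/def2-SVP in the gas phase. On the height of the climb, the blind forecast of 18.0 kcal/mol for the barrier in electronic energy above the separated molecules at ωB97M-V/def2-TZVP//B3LYP-D3(BJ)/def2-SVP in the gas phase came out 7.6 kcal/mol too high. The two sides of the step are separated by a reaction energy of -26.6 kcal/mol in electronic energy between the separate, relaxed molecules of the two sides at ωB97M-V/def2-TZVP//B3LYP-D3(BJ)/def2-SVP in the gas phase. The blind forecast of -33.0 kcal/mol for the reaction energy in electronic energy between the separate, relaxed molecules of the two sides at ωB97M-V/def2-TZVP//B3LYP-D3(BJ)/def2-SVP in the gas phase came out 6.4 kcal/mol too low.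

The starting point of the count comes next. The two molecules can meet in a complex, and from that minimum the same saddle point shows a barrier of 15.3 kcal/mol in electronic energy above the complex of the two partners at ωB97M-V/def2-TZVP//B3LYP-D3(BJ)/def2-SVP in the gas phase. At the geometry's own level, counted from the complex of the two partners the barrier in electronic energy at B3LYP-D3(BJ)/def2-SVP in the gas phase is 6.8 kcal/mol higher than counted from the separated molecules. Keep basis-set superposition in mind: with a double-zeta basis, partners that sit close use each other's basis functions, so the complex and the saddle point both come out a few kcal/mol too low relative to the separated molecules.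

Then the level of theory, with the geometries kept as they are: the barrier in electronic energy above the separated molecules in the gas phase, always with the saddle point and the minima on both sides as optimised at B3LYP-D3(BJ)/def2-SVP, comes to 4.9 kcal/mol at B3LYP-D3(BJ)/def2-SVP, 8.1 kcal/mol at B3LYP-D3(BJ)/def2-TZVP, 8.6 kcal/mol at M06-2X/6-311+G(d,p), 8.2 kcal/mol at ωB97X-D/def2-SVP and 10.4 kcal/mol at ωB97M-V/def2-TZVP. Against the geometry's own level, going from B3LYP-D3(BJ)/def2-SVP to B3LYP-D3(BJ)/def2-TZVP//B3LYP-D3(BJ)/def2-SVP, in electronic energy in the gas phase, raises the barrier, counted from the separated molecules, by 3.2 kcal/mol. With another functional, going from B3LYP-D3(BJ)/def2-SVP to M06-2X/6-311+G(d,p)//B3LYP-D3(BJ)/def2-SVP, in electronic energy in the gas phase, raises the barrier, counted from the separated molecules, by 3.7 kcal/mol. Finally, going from B3LYP-D3(BJ)/def2-SVP to ωB97X-D/def2-SVP//B3LYP-D3(BJ)/def2-SVP, in electronic energy in the gas phase, raises the barrier, counted from the separated molecules, by 3.4 kcal/mol.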